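I start with what is drawn. The ketene is `c1ccc(O[C:1]([CH:2]=[C:3]=[O:7])=[O:4])cc1` in one member and `Fc1c(F)c(F)c([C:1]([CH:2]=[C:3]=[O:7])=[O:4])c(F)c1F` in the other. Both meet the same alkyne, `CO[C:9]#[CH:8]`. The methoxy group sits on C9, and C8 is the terminal carbon of the alkyne. O4 is the carbonyl oxygen on C1. C3 is the central ketene carbon, and it carries O7. Two bonds form, O4-C9 and C3-C8. I take that as fixed.

One thing differs: the group on C1. It is phenoxy in one member and pentafluorophenyl in the other. No new bond forms at C1. C1 is bonded to O4, where one does form, and C2 stands between C1 and C3. So the change sits next to one reacting terminus and two atoms from the other.

What should that do? The forecaster expected the pentafluorophenyl group to pull density out of the C1 carbonyl and on out of the ketene. It reasoned that C3 would then be a better acceptor for C8. The forecaster thought the phenoxy oxygen would feed a lone pair into the carbonyl. That donation was expected to stabilize the starting ketene. The forecaster concluded that the pentafluorophenyl member would have the lower barrier by a clear margin.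

The level is ωB97M-V/def2-TZVP//B3LYP-D3(BJ)/def2-SVP in the gas phase and the energies are given in electronic energy, unless something else is named; a barrier is counted from the separated molecules. The blind forecast that the pentafluorophenyl member would have the lower barrier holds: the barrier in electronic energy above the separated molecules at ωB97M-V/def2-TZVP//B3LYP-D3(BJ)/def2-SVP in the gas phase for the pentafluorophenyl member, 7.7 kcal/mol, is lower than that for the phenoxy member, 9.6 kcal/mol. I set the two members side by side. The barrier in electronic energy above the separated molecules at ωB97M-V/def2-TZVP//B3LYP-D3(BJ)/def2-SVP in the gas phase of the phenoxy member lies 1.9 kcal/mol above that of the pentafluorophenyl member. On the size of that gap, the blind forecast of 2.5 kcal/mol for the gap by which the pentafluorophenyl member would lie below the other, both barriers taken in electronic energy above the separated molecules at ωB97M-V/def2-TZVP//B3LYP-D3(BJ)/def2-SVP in the gas phase, came out 0.6 kcal/mol too large, which counts as a hit.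

Now I look inside each transition state. The bond orders are of Wiberg's kind, in the IAO basis and the charges are IAO charges, at B3LYP-D3(BJ)/def2-SVP. The transition state is early in both members.

I go to O4, the reacting atom bonded to C1. The charge on O4 at the transition state of the pentafluorophenyl member, -0.47 e, is more positive than that at the transition state of the phenoxy member, -0.51 e.

Then I go to C3, the terminus at the other new bond. The charge on C3 at the transition state of the phenoxy member, 0.42 e, is more negative than that at the transition state of the pentafluorophenyl member, 0.45 e.

Which forming bond has come further in each member? At the transition state of the phenoxy member, O4-C9 is less advanced than C3-C8, and C3-C8 is further along than O4-C9 at the transition state of the pentafluorophenyl member.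

I check the remaining measures of the two saddle points. The two members are about the same in the mean share of their change in bond order that the two forming bonds have made, the charge on C9, the charge on C8 and the synchronicity, all at the transition state.

Where does the step end? Both products are drawn with the new ring closed. The reaction energy in electronic energy between the separate, relaxed molecules of the two sides at ωB97M-V/def2-TZVP//B3LYP-D3(BJ)/def2-SVP in the gas phase for the phenoxy member, -56.2 kcal/mol, is higher than that for the pentafluorophenyl member, -71.3 kcal/mol.

One last look at the barriers, this time at the level of the geometries. The barrier in electronic energy above the separated molecules at B3LYP-D3(BJ)/def2-SVP in the gas phase for the phenoxy member, 2.9 kcal/mol, is higher than that for the pentafluorophenyl member, 1.2 kcal/mol.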